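`CCC[C:7]1=[CH:9][C@@H:8](C)[S:4](=O)(=O)[CH2:2]1`

Start with the drawing and take nothing else on trust yet. The reactant holds one five-membered ring. S4 carries two oxygen atoms and is bonded to C2 and C8. C8 bears a methyl group and one hydrogen. C2 is a plain methylene with no substituent. C9 stands next to C8, carries one hydrogen and is joined by the ring double bond to C7. C7 stands next to C2 and bears a propyl group. So the two carbons on sulfur differ: one carries a methyl group, the other carries only hydrogens.

As drawn, the step reads `CCC[C:7]1=[CH:9][C@@H:8](C)[S:4](=O)(=O)[CH2:2]1>>CCC[C:7](/[CH:9]=[CH:8]/C)=[CH2:2].O=[S:4]=O`.

The step drawn here, read from left to right, is a cheletropic loss of sulfur dioxide from a 3-sulfolene to a diene.

What has to change can be read off the two sides. C8-S4 breaks and C2-S4 breaks, and S4 leaves with both of its oxygens. No atoms that stand apart on the left are newly joined on the right. In the carbon chain, C8-C9 rises to a double bond, C7-C2 rises to a double bond, and C9-C7 drops to a single bond. The right side shows the diene `[CH2:2]=[C:7](/[CH:9]=[CH:8]/C)CCC`, with the propyl group still on C7 and the methyl group still on C8.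

That much is bookkeeping. Three questions stay open: how high is the climb, where on the path does its top lie, and do the two bonds to sulfur go in one movement? The drawing alone cannot answer them. A forecaster saw these structures and no number of the calculation.

The forecaster reasoned that this loss was orbital-allowed and should pass through a single transition state in one stage. It reasoned that the two breaking bonds were unequal. A methyl-bearing C8 should support the developing character of a departing carbon better than the unsubstituted C2 would. C8-S4 should therefore stretch ahead of C2-S4. The forecaster argued that two bonds to sulfur would have to be largely broken before the diene and the free sulfur dioxide could pay anything back. The forecaster expected the climb to be set by that cost. The forecaster thought the electronic energies of the two sides would be roughly balanced, so the transition state should sit near the middle of the path.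

Before any figure can be weighed, its terms must be known. Unless something else is named, an energy here is an electronic energy at B3LYP-D3(BJ)/def2-SVP in the gas phase, and a barrier is counted from the minimum at the reactant end of the path. By bond order is meant the Wiberg bond order in the IAO basis, by charge the IAO charge.

The first thing to look at is the pair of bonds to sulfur, the atom that has to leave. Where do they stand on the climb?

At 26% of the stretch of the path in which the bonds change the electronic energy at B3LYP-D3(BJ)/def2-SVP in the gas phase is 12.6 kcal/mol above the minimum at the reactant end of the path, with C8-S4 at 2.11 Å (bond order 0.55), C2-S4 at 1.89 Å (0.69).

And how high does the climb go? The top of it comes as a barrier of 19.5 kcal/mol in electronic energy above the minimum at the reactant end of the path at B3LYP-D3(BJ)/def2-SVP in the gas phase. Beside it stands a barrier of 33.3 kcal/mol in electronic energy above the minimum at the reactant end of the path at ωB97M-V/def2-TZVP//B3LYP-D3(BJ)/def2-SVP in the gas phase. On the height of the climb, the blind forecast of 33.0 kcal/mol for the barrier in electronic energy above the minimum at the reactant end of the path at B3LYP-D3(BJ)/def2-SVP in the gas phase was 13.5 kcal/mol too high.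

Where does that top lie along the stretch of bond change? The transition state comes at 56% of the stretch of the path in which the bonds change. The blind forecast that the transition state would be central holds: judged by how far the bond changes have come, the transition state is central.

Now the question a sceptic cares about most: do the two bonds to sulfur go as one movement, or one behind the other? Each bond can be timed by its own progress. C8-S4 reaches half of its change at 46% of the stretch of the path in which the bonds change, and C2-S4 reaches half of its change at 60% of that stretch. At the transition state, C8-S4 is further along than C2-S4. On the sequence, the blind forecast that C8-S4 would change before C2-S4 along the path has the numbers leaning in its favour: they put C8-S4 ahead, though not by enough on every measure for a firm call. As for the shape of the path, the forecast that the path would run in one stage holds: along the path the bonds change in one stage.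

One thing remains to be checked: how much bonding to sulfur is left where the stretch runs out?

At 99% of the stretch of the path in which the bonds change the electronic energy at B3LYP-D3(BJ)/def2-SVP in the gas phase is 10.1 kcal/mol above the minimum at the reactant end of the path, with C8-S4 at 2.86 Å (bond order 0.05), C2-S4 at 2.73 Å (0.10). The point at 99% of that stretch is not the path's end: its energy stands 5.0 kcal/mol above the minimum at the product end of the path. Next comes a reaction energy in electronic energy between the minima at the two ends of the path at B3LYP-D3(BJ)/def2-SVP in the gas phase that comes to 5.1 kcal/mol. At this level and between these minima, the step is more uphill than the rough balance that the forecaster expected. This step's reaction energy is better taken from ωB97M-V/def2-TZVP, which on the same geometries gives +17.2 kcal/mol.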